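`C/[N:8]=[N+:2](\C)[N-:9]C(=O)C(F)(F)F.C1CC1[CH:5]=[CH2:4]`

Note to self on a one-group change. The three-nitrogen partner `C/[N:8]=[N+:2](\C)[N-:9]C(=O)C(F)(F)F` is the same in both reactions: N9 carries the trifluoroacetyl group and a formal minus charge, N2 in the middle carries a methyl and a formal plus charge, and N8 at the end carries the other methyl. The alkene partner has a bare methylene end at C4, and the group that varies stands on C5. In the cyclopropyl member, `[CH2:4]=[CH:5]C1CC1`, that group is the cyclopropyl ring itself. In the allyl member, `C=CC[CH:5]=[CH2:4]`, a methylene stands between C5 and a second double bond. C5 is an atom that gains a bond: N8-C5 forms, and N9-C4 forms at the other alkene carbon. As drawn, N8-N2 drops to a single bond and C5-C4 drops to a single bond. The product of each member is a five-membered ring of three nitrogens and two carbons.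

The forecaster reasoned that the acyl and trifluoromethyl groups would pull density out of the three-nitrogen partner, and it expected that partner to act as the acceptor with the alkene as the donor. It expected the allyl group to act as an inductive donor, and its distal double bond was thought to be insulated by the methylene. The forecaster reasoned that the bent ring bonds of the cyclopropyl group should push density into the alkene and stabilize positive charge at C5. It expected some of that gain to be offset by contact near C5 and by partial loss of the ring's conjugation. The forecaster concluded that the donation would dominate, and it guessed a figure for the gap by which the cyclopropyl member would have the lower barrier.

Barriers are counted from the separated molecules; unless something else is named they are given in electronic energy, in the gas phase, at ωB97M-V/def2-TZVP//B3LYP-D3(BJ)/def2-SVP. The members are compared by their endo transition states, and the exo ones are left out. On the two barriers, the blind forecast that the cyclopropyl member would have the lower barrier holds: the barrier in electronic energy above the separated molecules at ωB97M-V/def2-TZVP//B3LYP-D3(BJ)/def2-SVP in the gas phase for the allyl member, 14.8 kcal/mol, is higher than that for the cyclopropyl member, 13.0 kcal/mol. The blind forecast of 1.2 kcal/mol for the gap by which the cyclopropyl member would lie below the other, both barriers taken in electronic energy above the separated molecules at ωB97M-V/def2-TZVP//B3LYP-D3(BJ)/def2-SVP in the gas phase, came out 0.6 kcal/mol too small, which counts as a hit. Read from one member to the other, the barrier in electronic energy above the separated molecules at ωB97M-V/def2-TZVP//B3LYP-D3(BJ)/def2-SVP in the gas phase of the allyl member lies 1.8 kcal/mol above that of the cyclopropyl member.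

Now the transition states. The varied group sits on C5. The bonds to ask about next are N8-C5 and N9-C4, the two that form. The charges are IAO charges and the bond orders are of Wiberg's kind, in the IAO basis, at B3LYP-D3(BJ)/def2-SVP. At the transition state of the cyclopropyl member, N8-C5 and N9-C4 are about equally far along, and N8-C5 and N9-C4 are about equally far along at the transition state of the allyl member. Along the path, the transition state is central in both members. Looking at the reacting atoms, the two members are about the same in the mean share of their change in bond order that the two forming bonds have made, the charge on N8, the charge on N9, the charge on C5, the charge on C4 and the synchronicity, all at the transition state.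

For where the step ends, the reaction energy in electronic energy between the separate, relaxed molecules of the two sides at ωB97M-V/def2-TZVP//B3LYP-D3(BJ)/def2-SVP in the gas phase for the cyclopropyl member, -44.4 kcal/mol, is higher than that for the allyl member, -45.7 kcal/mol. The same two transition states give a second pair of barriers: the barrier in electronic energy above the separated molecules at B3LYP-D3(BJ)/def2-SVP in the gas phase for the cyclopropyl member, 4.1 kcal/mol, is lower than that for the allyl member, 5.3 kcal/mol.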